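What could the forecaster see? The structures: `c1cc(/[C:4]([CH:11]=[CH2:10])=[CH:8]/[CH:9]=[CH:6]\[CH3:2])co1>>c1cc([C:4](=[CH:11]/[CH3:10])/[CH:8]=[CH:9]\[CH:6]=[CH2:2])co1`. It saw no number from any calculation. On the left, C2 is a methyl carbon bearing H2, and C10 is the methylene end of a vinyl group. On the right, the former H2 sits on C10, and C2 is the methylene end. Between them runs a chain of seven carbons, C2, C6, C9, C8, C4, C11 and C10, and a furan ring hangs on C4. H2-C2 breaks and H2-C10 forms. C2-C6, C9-C8 and C4-C11 rise to double bonds, while C6-C9, C8-C4 and C11-C10 drop to single bonds.

The step drawn here, read from left to right, is a [1,7]-sigmatropic hydrogen shift.

Three things have to be known: how high the barrier is, how long the two partial bonds to H2 are at the saddle point, and where on the path that saddle point stands. The forecaster reasoned that C2 and C10 would be electronically very similar and that the step would come out close to thermoneutral. It expected H2 to sit almost midway between the two carbons at a central transition state. It expected the forming bond to C10 to be marginally longer than the breaking bond to C2 because C2 should be the slightly better donor. The forecaster argued that the chain would have to coil into a helix and lose some conjugation; it guessed a barrier from that cost and the cost of the bond-breaking.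

Start with the energy. Barriers are counted from the reactant at its lowest located minimum; unless something else is named they are given in electronic energy, in the gas phase, at ωB97M-V/def2-TZVP//B3LYP-D3(BJ)/def2-SVP. A sceptic asks whether the surrounding medium moves the height at all. Going from the gas phase to the SMD (solvation model based on density) continuum model of toluene at B3LYP-D3(BJ)/def2-SVP, in electronic energy, moves the barrier, counted from the reactant at its lowest located minimum, by 0.0 kcal/mol, which counts as about the same. Then comes a second test: going from the gas phase to the SMD (solvation model based on density) continuum model of acetonitrile at B3LYP-D3(BJ)/def2-SVP, in electronic energy, moves the barrier, counted from the reactant at its lowest located minimum, by 0.2 kcal/mol, which counts as about the same. And how much does the height depend on the method? Keeping the structures of the saddle point and of the minima on both sides as B3LYP-D3(BJ)/def2-SVP gave them, the barrier in electronic energy above the reactant at its lowest located minimum in the gas phase is 21.8 kcal/mol at B3LYP-D3(BJ)/def2-SVP, 23.9 kcal/mol at B3LYP-D3(BJ)/def2-TZVP, 25.7 kcal/mol at M06-2X/6-311+G(d,p), 25.4 kcal/mol at M06-2X/6-31G(d) and 27.9 kcal/mol at ωB97M-V/def2-TZVP. The blind forecast of 23.0 kcal/mol for the barrier in electronic energy above the reactant at its lowest located minimum at ωB97M-V/def2-TZVP//B3LYP-D3(BJ)/def2-SVP in the gas phase lies 4.9 kcal/mol under the calculated value.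

Next, the two sides of the arrow. The step carries a -0.5 kcal/mol reaction energy in electronic energy between the separate, relaxed molecules of the two sides at ωB97M-V/def2-TZVP//B3LYP-D3(BJ)/def2-SVP in the gas phase.

Is there one saddle point to inspect? The calculation locates one with a single imaginary frequency of 1482i cm-1, and the path has a single stage. What moves in that mode? Of the stretching of the two forming and breaking bonds in the imaginary mode, H2-C10 makes up 50%. For scale, the two ends of the path supply H2-C2 measuring 1.11 Å at the reactant end of the path and H2-C10 measuring 1.11 Å at the product end of the path. Now the saddle point itself. The optimised structure has H2-C10 measuring 1.37 Å at the transition state. The forecast of 1.43 Å for H2-C10 is 0.06 Å longer than the calculated value and counts as a hit. At C2, the calculation has H2-C2 measuring 1.37 Å. The forecast of 1.40 Å for H2-C2 is 0.03 Å longer than the calculated value and counts as a hit.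

Lengths alone leave open where on the path this structure lies, so the bonds need a second measure. By bond order is meant the Wiberg bond order in the IAO basis, by charge the IAO charge, at B3LYP-D3(BJ)/def2-SVP. The two bonds to H2 stand at H2-C10 with a bond order of 0.45 at the transition state and H2-C2 with a bond order of 0.45. Along the chain come C2-C6 with a bond order of 1.37, C9-C8 with a bond order of 1.44 and C4-C11 with a bond order of 1.40. The chain also has C6-C9 with a bond order of 1.44, C8-C4 with a bond order of 1.35 and C11-C10 with a bond order of 1.38. How far has each bond to H2 come? H2-C10 has made 48% of its change in bond order, and H2-C2 has made 52% of its change in bond order. The two forming and breaking bonds have made 50% of their change in bond order on average. The blind forecast that the transition state would be central holds: this is a central transition state.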